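`Fc1cc(F)cc([C@@H:6]2[CH:5]=[CH:1][CH2:3][CH:9]=[CH:4]2)c1`

How far along its path do the three forming and breaking bonds stand at the saddle point of the step below, and where does that place the step among its like?

The drawn structures put a difluorophenyl group and the hydrogen H6 on C6, and two hydrogens, H3 among them, on C3: `Fc1cc(F)cc([C@@H:6]2[CH:5]=[CH:1][CH2:3][CH:9]=[CH:4]2)c1>>Fc1cc(F)cc(-[c:6]2[cH:5][cH:1][cH:3][cH:9][cH:4]2)c1.[H][H]`.

The step drawn here, read from left to right, is a loss of dihydrogen from a cyclohexa-1,4-diene to an arene.

The reactant holds a six-membered carbon ring with two double bonds. Its atoms run C6, C5, C1, C3, C9, C4 and back to C6, and the double bonds are C5-C1 and C9-C4. C6 and C3 are the two saturated ring atoms. Two ring atoms lie between them on each path round the ring: C5 and C1 on one path, C4 and C9 on the other. The group on C6 is a phenyl ring with two fluorine atoms, each meta to the carbon joined to C6. Neither fluorine stands on a reacting atom or on a neighbour of one. C3 bears no group besides its two hydrogens. C5, C1, C9 and C4 each bear one hydrogen and nothing else, and these four carbons are the ring neighbours of C6 and C3.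

The products are two molecules, dihydrogen and an arene. One bond forms: H6-H3, the new bond of the dihydrogen. Two bonds break: H6-C6 and C3-H3. The four ring bonds C6-C5, C6-C4, C1-C3 and C3-C9 are drawn single in the reactant and gain double-bond character. C5-C1 and C9-C4 are drawn double in the reactant and are bonds of the arene ring in the product. C3 keeps its second hydrogen. The bond from C6 to the difluorophenyl group stays in place and links the two arene rings in the product. No bond of the difluorophenyl ring is among the bonds that change. In the product C6 bears the difluorophenyl group alone, and each of the other five ring carbons bears one hydrogen.

How far a bond has come means the share that it has made of its change in Wiberg bond order between the path's two ends; energies are electronic, at B3LYP-D3(BJ)/def2-SVP, in the gas phase, counted from the minimum at the reactant end of the path. The step has a barrier of 45.4 kcal/mol and a reaction energy of -6.2 kcal/mol. The saddle point in numbers: H6-H3 1.05 Å (bond order 0.41), H6-C6 1.50 Å (bond order 0.46) and C3-H3 1.46 Å (bond order 0.48). The 45 steps of its class, computed alike, have a median of 47% for how far the three forming and breaking bonds have come at the saddle point, and eight of ten lie between 46% and 48%; here it is 46% on the mean: this step lies at the lower edge of that span, within a point of its end. These steps split at their median reaction energy, -3.4 kcal/mol: the more downhill half has its saddle points at a median of 46%, the other half at 48%: in this class the bonds have come less far at the saddle points of the more downhill steps; this step is of the more downhill half. Its class beside two others computed alike, in the order of their median reaction energies; each gives that median and the median of how far the bonds have come at the saddle points: 78 steps of the kind a Diels-Alder reaction with an alkyne as the dienophile: -54.9 kcal/mol, 29%; 66 steps of the kind a transfer of two hydrogens from formic acid to a carbonyl group, drawn as one step: -17.7 kcal/mol, 42%; this step's own class, 45 steps: -3.4 kcal/mol, 47%. A next step of this step's class has one point to allow for around the class's median: eight of ten or more of its steps keep within that; less far the more downhill that next step is.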